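Notes to self on this ring. The reactant is `CC(C)C[C:8]1=[CH:2][CH2:6][C:1](=[O:3])[C@@H:7]1C`, a five-membered ring with a ketone at C1 and O3 on that carbon. One neighbour of C1 is C6, a plain methylene. The other neighbour is C7, a ring carbon with one hydrogen and a methyl group, and the one stereocentre in the molecule. C6 is bonded to C2, C7 is bonded to C8, and C2 and C8 share the ring's double bond. C2 carries one hydrogen, and C8 carries the isobutyl group. So each of C6 and C7 is bonded to C1 on one side and to an alkene carbon on the other, and one saturated carbon separates the carbonyl from the alkene in both directions around the ring.

The reaction as drawn is `CC(C)C[C:8]1=[CH:2][CH2:6][C:1](=[O:3])[C@@H:7]1C>>CC(C)C/[C:8]([CH:2]=[CH2:6])=[CH:7]\C.[C-:1]#[O+:3]`.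

Reading across the arrow, C1 and O3 leave the ring as carbon monoxide, and the four carbons C6, C2, C8 and C7 remain as an open chain. C6-C1 and C7-C1 break in the same step, and no new bond forms as drawn. The rest is bookkeeping along the chain: C6-C2 rises to a double bond, C8-C7 rises to a double bond, and C2-C8 drops to a single bond. The product is a diene with C6 as its methylene end. C7 is now an alkene carbon, so the stereocentre is gone, and the diene is drawn with a defined geometry at C8-C7. How high is the barrier for this step?

Each number in a solvent rests on single points at the gas-phase geometries, in electronic energy at B3LYP-D3(BJ)/def2-SVP, and is set against the gas phase; the barrier is counted from the minimum at the reactant end of the path; up to 0.5 kcal/mol counts as about the same.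

In the calculation, extrusion of carbon monoxide from the ring comes with a barrier of 52.2 kcal/mol in the gas phase.

In acetonitrile the conductor-like model raises the barrier by 2.0 kcal/mol and SMD raises it by 3.3 kcal/mol.

C8 carries the isobutyl group on both sides of the arrow.

In toluene the conductor-like model raises the barrier by 1.1 kcal/mol and SMD raises it by 2.6 kcal/mol.

C7 carries its methyl group on both sides of the arrow too.

Of the two solvents in the conductor-like model, acetonitrile gives the higher barrier, by 0.9 kcal/mol.

O3 stays on C1 throughout the step.

By charge is meant the IAO charge.

The labelled atoms are the five ring carbons C1, C2, C6, C7 and C8 and the carbonyl oxygen O3: C6-C1 and C7-C1 break, C6-C2 and C8-C7 rise to double bonds, C2-C8 drops to a single bond, and C1-O3 gains triple-bond character.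

At the transition state the labelled atoms bear 0.41 e less charge, signs aside, than at the reactant end of the path.

Take 100 steps computed alike whose labelled atoms bear over 0.10 e less charge, signs aside, at the transition state: acetonitrile in the conductor-like model lowers the barrier in 31 of them, leaves it about the same in 37 and raises it in 32; this step is among the 32 with the higher barrier; in SMD acetonitrile raises this step's barrier.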